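Which bonds have to be made and broken in `CO/[CH:3]=[CH:9]/[CH2:2][B:8](OC)OC.FC(F)[CH:7]=[O:1]>>CO[C@@H:3]([CH:9]=[CH2:2])[C@H:7](C(F)F)[O:1][B:8](OC)OC`, and what sits at the reacting atoms?

As drawn, from left to right, this step is an allylboration of an aldehyde.

Two bonds have to be made, C3-C7 and B8-O1, and one has to be broken, C2-B8. The left side holds two molecules. One is an open chain of three carbons, C3, C9 and C2, with a double bond between C3 and C9. Its end carbon C2 is bonded to the boron atom B8, and B8 bears two methoxy groups. A further methoxy group stands on C3, at the other end of the chain, and the drawing places this group and C2 on opposite sides of the double bond. The other molecule is difluoroacetaldehyde: its carbonyl carbon C7 carries a difluoromethyl group, and O1 is its carbonyl oxygen.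

The right side holds one molecule, a borate ester. The new bond C3-C7 joins the methoxy-bearing carbon to the former aldehyde carbon, and the new bond B8-O1 places the former carbonyl oxygen on boron. O1-C7 drops to a single bond. C3-C9 drops to a single bond, and C9-C2 rises to a double bond, which leaves a vinyl group of C9 and C2 on C3. C2 ends as a terminal methylene carbon with no bond to boron. C3 and C7 are both stereocentres in the product, each drawn with a defined configuration.

The geometries, the harmonic frequencies and the energies all come from one level, B3LYP-D3(BJ)/def2-SVP in the gas phase; throughout this class two molecules become one; for both reaction energies the reactant side's energy is taken off the product side's: a difference between the separate, relaxed molecules of the two sides; free energies are for ideal gases at 298.15 K, each species at 1 atm.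

A correction of +14.8 kcal/mol leads from this step's reaction energy of -50.2 kcal/mol in electronic energy to -35.4 kcal/mol in free energy.

The entropy term alone comes to +11.7 kcal/mol: the product is one molecule where two moved and turned freely, and that motion is now vibration; beside the entropy term stands +3.1 kcal/mol of zero-point energy and thermal enthalpy.

Taking every class together, over 22,021 computed steps in which two molecules become one, none larger than 28 non-hydrogen atoms, the correction has a median of +18.1 kcal/mol, and four in five lie between +16.1 kcal/mol and +19.7 kcal/mol; without a class to go by, the estimate is the electronic reaction energy plus 18.1 kcal/mol, give or take 2.0 kcal/mol. That count is mostly of cycloadditions, though, and a whole class of any kind can lie outside its margin, often at about 15 kcal/mol.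

+16.9 kcal/mol is the median correction of 98 counted steps of this one class; four in five of them lie from +15.9 kcal/mol to +18.5 kcal/mol; the step told here stands under that range.

The class's rule gives a further step's reaction energy in free energy as its electronic reaction energy plus 16.9 kcal/mol, give or take 1.6 kcal/mol, that range's farthest reach from its median; the margins told here describe the correction's spread, not the reaction energy's accuracy.

For this step the count of molecules alone leads to -32.1 kcal/mol, the calculation to -35.4 kcal/mol: a gap of 3.3 kcal/mol, outside the count's margin of 2.0 kcal/mol.

Worked with the class's median, -50.2 kcal/mol plus 16.9 kcal/mol comes to -33.3 kcal/mol, 2.1 kcal/mol from the computed -35.4 kcal/mol, outside the class's margin of 1.6 kcal/mol; here the class's rule comes nearer.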